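In `C=[CH:5][NH:2][CH:7]=[O:9]>>[H]/[N:2]=[CH:7]/[O:9][CH:5]=C`, what has to happen to C5-O9 and N2-C5? The class of this step gathers steps that start from one molecule, drawn from two public data sets and recomputed alike, in each of which, as here, a carbon-oxygen bond forms, a carbon-nitrogen bond breaks, a carbon-nitrogen single bond becomes a double bond and a carbon-oxygen double bond becomes a single bond. The sorting looks at the changing bonds and at which of them share an atom, at nothing beyond in the molecule; the members hold up to 10 non-hydrogen atoms.

C5-O9 forms and N2-C5 breaks. What do you start from? You start from a formamide whose nitrogen carries a vinyl group. Take the reacting atoms in turn. N2 bears one hydrogen and is singly bonded to two carbons, C5 and C7. C5 is the inner carbon of the vinyl group: it bears one hydrogen and is doubly bonded to the terminal methylene. C7 is the formyl carbon, with one hydrogen and a double bond to O9. O9 has no other bonding partner. And what about the two bonds in the middle of the molecule? N2-C7 rises to a double bond, and C7-O9 drops to a single bond. At the saddle point the reacting atoms C5, N2, C7 and O9 form a ring of four atoms. What do you end with? You end with an imidate: the vinyl group now stands on O9, which links C5 and C7, and N2 is an imine nitrogen bearing one hydrogen.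

On geometries from B3LYP-D3(BJ)/def2-SVP throughout: electronic energies in the gas phase, with barriers from the minimum at the reactant end of the path. 69.4 kcal/mol at B3LYP/def2-SVP, 69.7 kcal/mol at B3LYP-D3(BJ)/def2-SVP: this step's barrier moves by +0.3 kcal/mol between the two. Its class, 122 steps computed alike, has a median of +0.3 kcal/mol for that change, with eight of ten from -0.5 kcal/mol to +1.0 kcal/mol: this step lies inside that span. The class's median move is small, +0.3 kcal/mol, so it is the allowance that counts; the barrier at B3LYP-D3(BJ)/def2-SVP of a next step computed alike is estimated by its barrier at B3LYP/def2-SVP with the class's median added, give or take 0.8 kcal/mol: it held in eight of ten or more of these steps. This step itself: 69.4 kcal/mol at B3LYP/def2-SVP against 69.7 kcal/mol at B3LYP-D3(BJ)/def2-SVP, 0.3 kcal/mol apart; with the median added 69.7 kcal/mol, 0.0 kcal/mol apart: within the allowance. This step belongs to the 122 steps counted.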